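`CC[C:6]1=[CH:4][C:7](=[O:10])[C:2](=[O:1])[O:8]1>>CC[C:6]([CH:4]=[C:7]=[O:10])=[O:8].[C-:2]#[O+:1]`

`FC(F)[C:6]1=[CH:4][C:7](=[O:10])[C:2](=[O:1])[O:8]1>>FC(F)[C:6]([CH:4]=[C:7]=[O:10])=[O:8].[C-:2]#[O+:1]`

The pair shown is made of two reactions of a single class: each time, from left to right as drawn, a loss of carbon monoxide from a furan-2,3-dione to an alpha-oxoketene.

In both the ethyl member and the difluoromethyl member, the left-hand side holds one molecule, a five-membered ring of four carbon atoms and one oxygen atom, and the right-hand side holds two: an open-chain alpha-oxoketene and carbon monoxide. Two ring bonds are gone on the right-hand side, O8-C2 and C2-C7, and C2 stands apart with O1 as carbon monoxide. No bond on the right-hand side joins a pair of atoms that was unbonded on the left-hand side. The new features are bonds of another drawn order between atoms already joined: O8-C6 rises to a double bond, C7-C4 rises to a double bond and C2-O1 rises to a triple bond, while C4-C6 drops to a single bond. O8, a ring member between two carbon atoms on the left-hand side, is the carbonyl oxygen on C6 on the right-hand side. The one group that is changed stands on C6 on each side: ethyl in the ethyl member, difluoromethyl in the difluoromethyl member. It sits on an atom whose bonds change, O8-C6 and C4-C6. It sits next to O8 and C4, and C2 and C7 lie further off.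

Both reaction energies are defined alike: the difference between the separate, relaxed molecules of the two sides, with the left-hand side subtracted; neither the kind of energy nor the medium changes: each number is an electronic reaction energy in the gas phase; the four numbers rest on the structures optimised at B3LYP-D3(BJ)/def2-SVP; lower means more negative or less positive, and a lower member is named only where the two differ by more than 1.0 kcal/mol.

At M06-2X/def2-TZVP the ethyl member shows a reaction energy of 13.7 kcal/mol, the difluoromethyl member one of 10.0 kcal/mol; the difluoromethyl member's reaction energy is the lower of the two, by 3.7 kcal/mol.

Taken at ωB97M-V/def2-TZVP, the reaction energy is 13.5 kcal/mol in the ethyl member's case and 9.9 kcal/mol in the difluoromethyl member's: a difference of 3.6 kcal/mol, and the difluoromethyl member lies lower.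

On paper, the difluoromethyl member's reaction forwards and the ethyl member's backwards add up to an exchange, whose energy is the difluoromethyl member's reaction energy less the ethyl member's.

The step from M06-2X/def2-TZVP to ωB97M-V/def2-TZVP changes the reaction energy of the ethyl member by -0.2 kcal/mol and that of the difluoromethyl member by -0.1 kcal/mol; the difference was -3.7 kcal/mol and becomes -3.6 kcal/mol: a change of 0.1 kcal/mol.

From 284 reactions of this class 391 pairs were formed and counted: signs aside, the median is 0.7 kcal/mol for a reaction energy's shift and 0.2 kcal/mol for a difference's change, and 0.8 kcal/mol bounds the change in eight pairs out of ten; a lower member is named at M06-2X/def2-TZVP in 229 pairs; at ωB97M-V/def2-TZVP that member stays lower in 212, gives way in none, and the call is too close in 17; this pair is one of the pairs counted for the class.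

For a pair of the class that was not counted, take the difference as it stands at M06-2X/def2-TZVP and use that value at ωB97M-V/def2-TZVP: eight pairs out of ten stay within 0.8 kcal/mol; the ranking is kept in 212 of 229 ranked pairs; single reaction energies are shifted at least twice as much, 0.7 kcal/mol against 0.2 kcal/mol in the median; the counts compare one setting with the other and give no verdict on either level.

This pair: a change of 0.1 kcal/mol in the difference, within the 0.8 kcal/mol that covers eight pairs in ten; at M06-2X/def2-TZVP as at ωB97M-V/def2-TZVP, the lower reaction energy belongs to the difluoromethyl member.

How often such an estimate holds was counted on some computed cases of the class; for further cases it may hold less often.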